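How high is the barrier of the step `C[C@:2]1(c2ccc(Br)cc2)[CH:5]=[CH:9][CH2:4][S:1]1(=O)=O>>C/[C:2](c1ccc(Br)cc1)=[CH:5]\[CH:9]=[CH2:4].O=[S:1]=O`, and what does that number depend on?

The five-membered ring holds S1, which carries two oxygens and is bonded to C2 and C4. C2 bears a methyl group and a para-bromophenyl group, while C4 is an unsubstituted methylene. C5 and C9 share the ring double bond. As drawn, the bonds C2-S1 and C4-S1 break and sulfur dioxide leaves; C2-C5 and C9-C4 rise to double bonds, and C5-C9 drops to a single bond.

As drawn, from left to right, this step is a cheletropic loss of sulfur dioxide from a 3-sulfolene to a diene.

The forecaster expected the two groups on C2 to weaken the C2-S1 bond, and it expected a barrier below that of an unsubstituted ring. The aryl ring was thought to conjugate with the new C2-C5 double bond in the product. The forecaster reasoned that sulfur dioxide and a conjugated aryl diene would be favourable products. It expected an exothermic step despite the loss of two carbon-sulfur bonds.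

To put numbers on the step, what follows is electronic energy at ωB97M-V/def2-TZVP on geometries from B3LYP-D3(BJ)/def2-SVP in the gas phase wherever nothing else is named, with each barrier counted from the reactant at its lowest located minimum. The calculation finds a 32.4 kcal/mol barrier in electronic energy above the reactant at its lowest located minimum at ωB97M-V/def2-TZVP//B3LYP-D3(BJ)/def2-SVP in the gas phase. As to the height of the climb, the blind forecast of 31.0 kcal/mol for the barrier in electronic energy above the reactant at its lowest located minimum at ωB97M-V/def2-TZVP//B3LYP-D3(BJ)/def2-SVP in the gas phase came out 1.4 kcal/mol too low, which counts as a hit.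

The same saddle point carries other figures once the kind of energy is changed. Next in the sequence stands a 30.5 kcal/mol barrier in electronic energy with zero-point energy above the reactant at its lowest located minimum at ωB97M-V/def2-TZVP//B3LYP-D3(BJ)/def2-SVP in the gas phase. The enthalpy of activation is the heat content of the saddle point minus that of the reactant at constant pressure, with vibrational and thermal terms included. Counted this way, the step needs a 30.9 kcal/mol barrier in enthalpy above the reactant at its lowest located minimum at ωB97M-V/def2-TZVP//B3LYP-D3(BJ)/def2-SVP in the gas phase. The first free-energy figure is a 29.6 kcal/mol barrier in free energy (harmonic, 1 atm) above the reactant at its lowest located minimum at ωB97M-V/def2-TZVP//B3LYP-D3(BJ)/def2-SVP in the gas phase. Beside it stands a 29.7 kcal/mol barrier in free energy (low modes after Grimme, 1 atm) above the reactant at its lowest located minimum at ωB97M-V/def2-TZVP//B3LYP-D3(BJ)/def2-SVP in the gas phase. For the other standard state, the calculation has a 29.6 kcal/mol barrier in free energy (harmonic, 1 M) above the reactant at its lowest located minimum at ωB97M-V/def2-TZVP//B3LYP-D3(BJ)/def2-SVP in the gas phase and a 29.7 kcal/mol barrier in free energy (low modes after Grimme, 1 M) above the reactant at its lowest located minimum at ωB97M-V/def2-TZVP//B3LYP-D3(BJ)/def2-SVP in the gas phase.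

The zero of the count can also sit on the path itself, which yields a 32.3 kcal/mol barrier in electronic energy above the minimum at the reactant end of the path at ωB97M-V/def2-TZVP//B3LYP-D3(BJ)/def2-SVP in the gas phase.

The step leads to a reaction energy in electronic energy between the minima at the two ends of the path at ωB97M-V/def2-TZVP//B3LYP-D3(BJ)/def2-SVP in the gas phase that comes to 11.4 kcal/mol. A second figure is a reaction energy in electronic energy between the minima at the two ends of the path at B3LYP-D3(BJ)/def2-SVP in the gas phase that comes to -1.6 kcal/mol. Separation of the products gives a reaction energy in electronic energy between the separate, relaxed molecules of the two sides at ωB97M-V/def2-TZVP//B3LYP-D3(BJ)/def2-SVP in the gas phase that comes to 14.2 kcal/mol. The blind forecast of -10.0 kcal/mol for the reaction energy in electronic energy between the separate, relaxed molecules of the two sides at ωB97M-V/def2-TZVP//B3LYP-D3(BJ)/def2-SVP in the gas phase came out 24.2 kcal/mol too low.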